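The forecaster thought first of a swap of two oxygen substituents between neighbouring carbons. The drawn structures say this much on their own. In the reactant `C[O:7][CH2:6][C@H:9](C)[O:3]O` the methoxy oxygen O7 is bonded to the methylene carbon C6, and the hydroperoxy oxygen O3 is bonded to C9, the carbon that bears the methyl group. In the product `C[O:7][C@H:9](C)[CH2:6][O:3]O` the two oxygens have changed places. C9-O7 forms and C6-O3 forms, while C9-O3 breaks and C6-O7 breaks. No hydrogen changes its partner, and the four reacting atoms make a ring of four at the saddle point.

From this the forecaster reasoned that both oxygens would have to bridge the two carbons at once. It reasoned that a neutral closed-shell molecule would offer no charge separation to help such a double shift. The two carbons were expected to be strongly distorted, with both old carbon-oxygen bonds loosened together. The forecaster concluded that the barrier should stand above that of a simple substitution or elimination.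

On the look of the transition state, the forecaster argued that reactant and product should differ little in energy, since they are isomers that differ only in which carbon carries which oxygen. A central transition state was therefore expected. The forecaster judged the hydroperoxy group to be the somewhat better leaving group, and it thought that the methyl group would support positive character on C9. The two distances from O3 to the carbons were expected to be roughly equal, and the forming C6-O3 was guessed to be a touch shorter than the breaking C9-O3.

Geometry comes before energy. For the four-membered ring the calculation gives 1.92 Å for C9-O7 and 2.02 Å for C6-O3 and 2.07 Å for C9-O3 and 1.86 Å for C6-O7 at the transition state. Among the contacts of the hydroperoxy oxygen, C6-O3 at the transition state, 2.02 Å, is shorter than C9-O3, 2.07 Å. Between the two breaking bonds, C9-O3 at the transition state, 2.07 Å, is longer than C6-O7, 1.86 Å.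

Distances alone leave open what share of its change each bond has made, and for that a definition is needed: by bond order is meant the Wiberg bond order in the IAO basis, by charge the IAO charge, at B3LYP-D3(BJ)/def2-SVP on the data set's geometries. For the two bonds at C9, C9-O3 has made 71% of its change in bond order at the transition state, and C9-O7 has made 40% of its change in bond order. For the two bonds at C6, C6-O7 has made 54% of its change in bond order, and C6-O3 has made 33% of its change in bond order. Over the whole ring, on average the four forming and breaking bonds stand at 50% of their change in bond order. The calculation also gives a synchronicity of 0.82 at the transition state. The charges in the ring come to 0.15 e on C9 at the transition state and -0.02 e on C6 for the carbons. The oxygens carry -0.40 e on O3 and -0.46 e on O7.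

The remaining question is how high the saddle point lies, and a convention is needed for it: barriers are counted from the reactant as the data set optimised it on its own; unless something else is named they are given in electronic energy, in the gas phase, at B3LYP-D3/TZVP. The energies are the RGD1 data set's own, at B3LYP-D3/TZVP; the set assigned the saddle point to this reaction with a trained classifier and reports no path followed from it at a DFT level; bond orders and charges are ours, at B3LYP-D3(BJ)/def2-SVP on the data set's geometries. What is shown below is thus tied to that assignment of the saddle point. For the forward direction the calculation gives a barrier in electronic energy at B3LYP-D3/TZVP in the gas phase (above the reactant as the data set optimised it on its own) that comes to 74.5 kcal/mol. Between the two isomers it gives a reaction energy in electronic energy at B3LYP-D3/TZVP in the gas phase (between the molecules of the two sides, each as the data set optimised it on its own) that comes to -1.0 kcal/mol. The back reaction has a 75.5 kcal/mol reverse barrier in electronic energy at B3LYP-D3/TZVP in the gas phase (above the product as the data set optimised it on its own).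

The verdicts can now be taken item by item. On the barrier: the blind forecast of 62.0 kcal/mol for the barrier in electronic energy at B3LYP-D3/TZVP in the gas phase (above the reactant as the data set optimised it on its own) lies 12.5 kcal/mol under the calculated value. On the position of the saddle point: the blind forecast that the transition state would be central holds: the transition state is central. On the forming bond to O3: the blind forecast of 2.02 Å for C6-O3 at the transition state is exactly the calculated value and counts as a hit. On the breaking bond to O3: the forecast of 2.08 Å for C9-O3 is 0.01 Å longer than the calculated value and counts as a hit.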